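The alkyne `[CH:3]#[C:6]COC(C)(C)C` ends in C3, which carries one hydrogen. Its neighbour C6 carries a methylene group, and that group leads through an ether oxygen to a tert-butyl group. The second molecule, `[BH:5]1OCCO1`, is a five-membered ring. In it B5 stands between the two ring oxygens and carries H5.

Written out, the change is `CC(C)(C)OC[C:6]#[CH:3].C1CO[BH:5]O1>>CC(C)(C)OC[C:6](=[CH2:3])[B:5]1OCCO1`. As drawn, from left to right, this step is a hydroboration of an alkyne by a free monomeric borane, boron and hydrogen adding to one side over four centres. Two bonds form, C6-B5 and C3-H5, and B5-H5 breaks. The right side shows B5 on C6 and the former H5 on C3.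

How high is the saddle point between these structures, and is its height one number or several? What kind of energy is meant, and where does the count begin?

A convention comes in here: unless something else is named, barriers are counted from the separated molecules and given in electronic energy, in the gas phase, at ωB97M-V/def2-TZVP//B3LYP-D3(BJ)/def2-SVP. The saddle point of this step then stands at a barrier of 31.6 kcal/mol at ωB97M-V/def2-TZVP//B3LYP-D3(BJ)/def2-SVP in the gas phase, in electronic energy, above the separated molecules.

What happens to that value once the nuclei keep their zero-point motion? The answer is a barrier of 31.8 kcal/mol at ωB97M-V/def2-TZVP//B3LYP-D3(BJ)/def2-SVP in the gas phase, in electronic energy with zero-point energy, above the separated molecules.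

And with enthalpy as the measure? The calculation arrives at a barrier of 31.3 kcal/mol at ωB97M-V/def2-TZVP//B3LYP-D3(BJ)/def2-SVP in the gas phase, in enthalpy, above the separated molecules.

The next measure is the quantity that enters the rate constant of the step. For this saddle point the harmonic treatment yields a barrier of 44.4 kcal/mol at ωB97M-V/def2-TZVP//B3LYP-D3(BJ)/def2-SVP in the gas phase, in free energy (harmonic, 1 atm), above the separated molecules.

Does the handling of the low modes matter? Grimme's treatment brings a barrier of 44.9 kcal/mol at ωB97M-V/def2-TZVP//B3LYP-D3(BJ)/def2-SVP in the gas phase, in free energy (low modes after Grimme, 1 atm), above the separated molecules.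

What of the standard state? Taken at one mole per litre, the same treatment brings a barrier of 43.0 kcal/mol at ωB97M-V/def2-TZVP//B3LYP-D3(BJ)/def2-SVP in the gas phase, in free energy (low modes after Grimme, 1 M), above the separated molecules. The harmonic counterpart is a barrier of 42.5 kcal/mol at ωB97M-V/def2-TZVP//B3LYP-D3(BJ)/def2-SVP in the gas phase, in free energy (harmonic, 1 M), above the separated molecules.

One question remains open: the zero itself. The two partners also form a complex, and the path starts from that minimum. Counted from there, the saddle point has a barrier of 37.4 kcal/mol at ωB97M-V/def2-TZVP//B3LYP-D3(BJ)/def2-SVP in the gas phase, in electronic energy, above the complex of the two partners. The free-energy counterpart, with Grimme's low modes, is a barrier of 38.3 kcal/mol at ωB97M-V/def2-TZVP//B3LYP-D3(BJ)/def2-SVP in the gas phase, in free energy (low modes after Grimme, 1 atm), above the complex of the two partners.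

Where does the step lead?

The path has a -44.9 kcal/mol reaction energy at ωB97M-V/def2-TZVP//B3LYP-D3(BJ)/def2-SVP in the gas phase, in electronic energy, between the minima at the two ends of the path.

It also has a -46.9 kcal/mol reaction energy at B3LYP-D3(BJ)/def2-SVP in the gas phase, in electronic energy, between the minima at the two ends of the path.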